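The reactant `[H]/N=C1\CC=N\C1=N\[H]` is a ring of five atoms as drawn. In the labelled form `[H]/N=[C:2]1/[N:1]=[CH:9]C/[C:3]1=N\[H]`, C2 and C3 are neighbours, and each carries an imine group outside the ring whose nitrogen bears a hydrogen. N1 sits between C2 and C9 and is drawn with a double bond to C9. A methylene group links C9 to C3.

What has to change to reach `[H]/N=[C:3]1\C[CH:9]1[N:1]=[C:2]=N`? C2-C3 breaks and C3-C9 forms. A ring of three carbon atoms results, made of C3, C9 and the methylene carbon. C3 keeps its imine group, and C9 now holds N1 as a substituent. C9-N1 drops to a single bond, C2-N1 rises to a double bond, and C2 ends between two nitrogen atoms with a double bond drawn to each.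

Which atoms take part at the saddle point? C2, C3, C9 and N1 are the reacting atoms, and there they form a ring of four atoms.

How high is the barrier, and on which structures does the number stand? The saddle point and the minima on both sides were optimised at B3LYP-D3(BJ)/def2-SVP, and every other level is a single point on those structures. As a convention, energies are given in electronic energy at B3LYP-D3(BJ)/def2-SVP in the gas phase, unless something else is named, and a barrier is counted from the minimum at the reactant end of the path. For this step the calculation finds a barrier of 91.1 kcal/mol in electronic energy above the minimum at the reactant end of the path at B3LYP-D3(BJ)/def2-SVP in the gas phase. Between the two ends of the path it has a reaction energy in electronic energy between the minima at the two ends of the path at B3LYP-D3(BJ)/def2-SVP in the gas phase that comes to 34.4 kcal/mol.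

What comes out at the level whose name lacks the dispersion term? The single points yield a barrier of 90.7 kcal/mol in electronic energy above the minimum at the reactant end of the path at B3LYP/def2-SVP//B3LYP-D3(BJ)/def2-SVP in the gas phase. Against the level of the geometry, going from B3LYP-D3(BJ)/def2-SVP to B3LYP/def2-SVP//B3LYP-D3(BJ)/def2-SVP, in electronic energy in the gas phase, moves the barrier, counted from the minimum at the reactant end of the path, by 0.3 kcal/mol, which counts as about the same. The two minima are separated by a reaction energy in electronic energy between the minima at the two ends of the path at B3LYP/def2-SVP//B3LYP-D3(BJ)/def2-SVP in the gas phase that comes to 32.4 kcal/mol.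

And what at the remaining level? Here the step has a barrier of 93.1 kcal/mol in electronic energy above the minimum at the reactant end of the path at ωB97M-V/def2-TZVP//B3LYP-D3(BJ)/def2-SVP in the gas phase. The same single points lead to a reaction energy in electronic energy between the minima at the two ends of the path at ωB97M-V/def2-TZVP//B3LYP-D3(BJ)/def2-SVP in the gas phase that comes to 36.5 kcal/mol. As for the shift, going from B3LYP-D3(BJ)/def2-SVP to ωB97M-V/def2-TZVP//B3LYP-D3(BJ)/def2-SVP, in electronic energy in the gas phase, raises the barrier, counted from the minimum at the reactant end of the path, by 2.1 kcal/mol.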